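What does it take to get from the left side to the right side of this reaction: `C/[N+:1]([CH2-:8])=[CH:2]\[C:4](C)=O.C/[CH:5]=[CH:9]\CC#N>>C[N:1]1[CH2:8][C@@H:5](C)[C@@H:9](CC#N)[C@@H:2]1[C:4](C)=O`? The step drawn here, read from left to right, is a 1,3-dipolar cycloaddition of an azomethine ylide to an alkene. Partner A is `[CH2-:8]/[N+:1](C)=[CH:2]/[C:4](C)=O`, which bears N1, C2, C4 and C8, and partner B is `C/[CH:5]=[CH:9]\CC#N`, which bears C5 and C9.

Start by reading the drawing, as you would at the board. In partner A, N1 carries the positive charge and a methyl group, C8 is a methylene end with the negative charge, and C2 bears an acetyl group through C4. In partner B, C5 and C9 share the double bond; C5 bears a methyl group and C9 a cyanomethyl group. What has to change? C2-C9 forms, C8-C5 forms, and C9-C5 and N1-C2 each drop to a single bond. The product is a five-membered ring with one nitrogen in it. There, N1 keeps its methyl group, C2 its acetyl group, C5 its methyl group and C9 its cyanomethyl group.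

Does the path stop at an intermediate on the way? The path runs in one stage. The saddle point on this path is exo, taking the methyl group on the alkene as the reference group, and s-cis at the carbonyl group on C2.

How long are the two new bonds at that point? The optimised structure has 2.53 Å for C2-C9 and 2.22 Å for C8-C5 at the transition state. Compare the finished ring, which has C2-C9 at 1.55 Å at the product end of the path and C8-C5 at 1.56 Å.

By bond order is meant the Wiberg bond order in the IAO basis, by charge the IAO charge, at B3LYP-D3(BJ)/def2-SVP. How far has each new bond come on that measure? C2-C9 stands at 24% of its change in bond order at the transition state, and C8-C5 stands at 36% of its change in bond order. Look beyond the new bonds, and the calculation shows a bond order of 1.55 for C9-C5, a bond order of 1.35 for C8-N1 and a bond order of 1.17 for C2-C4. Where does that place the saddle point between the two ends? The two forming bonds have made 30% of their change in bond order on average, with a synchronicity of 0.80 at the transition state. The transition state is early.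

Which partner gives electrons? Partner A has given up 0.10 e of charge at the transition state, and partner B has taken up 0.10 e of charge at the transition state.

Now for the energies. Unless something else is named, barriers are counted from the complex of the two partners and given in free energy (low modes after Grimme, 1 M), in the gas phase, at ωB97X-D/def2-TZVP//B3LYP-D3(BJ)/def2-SVP. What about the frontier orbitals, then? The gap from the HOMO of partner B to the LUMO of partner A at B3LYP-D3(BJ)/def2-SVP, 5.9 eV, is larger than the gap from the HOMO of partner A to the LUMO of partner B at B3LYP-D3(BJ)/def2-SVP, 5.0 eV. What does it cost to bend each partner into shape? For this geometry, the electronic distortion energy of partner B at B3LYP-D3(BJ)/def2-SVP in the gas phase, 8.3 kcal/mol, is smaller than that of partner A, 9.6 kcal/mol. Against that cost stands an electronic interaction energy of -19.7 kcal/mol between the two distorted partners at the transition state at B3LYP-D3(BJ)/def2-SVP in the gas phase.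

How high is the climb? The calculation arrives at a barrier that comes to 14.3 kcal/mol in free energy (low modes after Grimme, 1 M) above the complex of the two partners at ωB97X-D/def2-TZVP//B3LYP-D3(BJ)/def2-SVP in the gas phase. And where does the step end? It ends with a reaction energy that comes to -41.1 kcal/mol in free energy (low modes after Grimme, 1 M) between the minima at the two ends of the path at ωB97X-D/def2-TZVP//B3LYP-D3(BJ)/def2-SVP in the gas phase.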